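`[BH3-:9][NH3+:2].COC[C:4](c1ccncc1)=[O:3]`

Both reactions share the same reducing partner, `[BH3-:9][NH3+:2]`, and the same methoxymethyl group on the carbonyl carbon C4. In each, H2 passes from N2 to O3 and H9 passes from B9 to C4, as drawn here for the 4-pyridyl member: `[BH3-:9][NH3+:2].COC[C:4](c1ccncc1)=[O:3]>>[BH2:9][NH2:2].COC[C@@H:4](c1ccncc1)[OH:3]`. Two bonds form, H2-O3 and H9-C4, and two break, H2-N2 and B9-H9. The one change is the ring on C4: `COC[C:4](=[O:3])c1ccncc1` carries a 4-pyridyl group, and `COC[C:4](=[O:3])c1ccc(F)cc1` carries a 4-fluorophenyl group. The ring sits directly on C4, an atom that receives a new bond. The ring nitrogen of the one group and the fluorine of the other stand further off, at the ring's far end. What does this change do to the barrier? How far has each bond come at each transition state? Where does each step end?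

The energies rest on one convention: the level is ωB97M-V/def2-TZVP//B3LYP-D3(BJ)/def2-SVP in the gas phase and the energies are given in electronic energy, unless something else is named; a barrier is counted from the separated molecules. For the barrier, from the 4-pyridyl member to the 4-fluorophenyl member the barrier in electronic energy above the separated molecules at ωB97M-V/def2-TZVP//B3LYP-D3(BJ)/def2-SVP in the gas phase goes up by 1.5 kcal/mol, from 5.4 kcal/mol to 6.9 kcal/mol.

The transition states are described in these terms: bond orders are Wiberg bond orders in the IAO basis and charges are IAO charges, at B3LYP-D3(BJ)/def2-SVP. In the calculation, the transition state is early in both members. The ring stands on C4. The bonds to ask about next are therefore the two that carry H9 to that atom. There, at the transition state of the 4-pyridyl member, B9-H9 and H9-C4 are about equally far along, and B9-H9 and H9-C4 are about equally far along at the transition state of the 4-fluorophenyl member. Then comes H2, on its way from N2 to O3: at the transition state of the 4-pyridyl member, H2-O3 and H2-N2 are about equally far along, and at the transition state of the 4-fluorophenyl member, H2-O3 and H2-N2 are about equally far along. How do the two hydrogen transfers stand against each other? At the transition state of the 4-pyridyl member, H2-O3 is less advanced than B9-H9, and at the transition state of the 4-pyridyl member, B9-H9 is further along than H2-N2. The other member has the matching pair: at the transition state of the 4-fluorophenyl member, H2-O3 is less advanced than B9-H9, and B9-H9 is further along than H2-N2 at the transition state of the 4-fluorophenyl member. Across the pair, the two members are about the same in the H2-O3 distance, the H9-C4 distance, the H2-N2 distance, the B9-H9 distance, the charge on H2, the charge on N2, the charge on B9, the charge on H9 and the charge on O3, all at the transition state. The atom that bears the ring remains to be examined, and the optimised structures show C4 with a charge of 0.28 e at the transition state of the 4-pyridyl member and C4 with a charge of 0.30 e at the transition state of the 4-fluorophenyl member.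

Each step ends in `BN` and an alcohol, `COC[C@H](O)c1ccncc1` or `COC[C@H](O)c1ccc(F)cc1`. For these end points, the calculation finds that the reaction energy in electronic energy between the separate, relaxed molecules of the two sides at ωB97M-V/def2-TZVP//B3LYP-D3(BJ)/def2-SVP in the gas phase for the 4-pyridyl member, -24.8 kcal/mol, is lower than that for the 4-fluorophenyl member, -20.8 kcal/mol. The energies at the geometry's own level offer a second view of the pair: the barrier in electronic energy above the separated molecules at B3LYP-D3(BJ)/def2-SVP in the gas phase for the 4-pyridyl member, 0.1 kcal/mol, is lower than that for the 4-fluorophenyl member, 1.5 kcal/mol.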